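We begin with the ring of five reacting atoms, and we write the step on the board as drawn: `Fc1cccc([N:9]=[N+:4]=[N-:1])c1.CO/[CH:6]=[CH:3]/C#N>>CO[C@H:6]1[N:1]=[N:4][N:9](c2cccc(F)c2)[C@@H:3]1C#N`. The azide brings N9, N4 and N1, with the fluorophenyl ring on N9. The alkene brings C3, which bears the cyano group, and C6, which bears the methoxy group. N9-C3 forms, N1-C6 forms, and these two new bonds close the ring.

As drawn, from left to right, this step is a 1,3-dipolar cycloaddition of an azide to an alkene.

Now let us ask what we mean when we say "the barrier" of this step. How high does the saddle point stand? What becomes of that number when we change the kind of energy? What becomes of it when we keep the structures and change the level of theory? And where does the step end?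

We fix our convention: unless something else is named, barriers are counted from the separated molecules and given in electronic energy, in the gas phase, at ωB97M-V/def2-TZVP//B3LYP-D3(BJ)/def2-SVP. For this step the calculation gives a barrier that comes to 25.4 kcal/mol above the separated molecules, in electronic energy at ωB97M-V/def2-TZVP//B3LYP-D3(BJ)/def2-SVP in the gas phase.

The kind of energy is the thing we vary next, one term at a time. Our opening stop is a barrier that comes to 25.7 kcal/mol above the separated molecules, in electronic energy with zero-point energy at ωB97M-V/def2-TZVP//B3LYP-D3(BJ)/def2-SVP in the gas phase. The enthalpy of activation is the heat taken up at constant pressure in going from the separated molecules to the saddle point. Our next stop is a barrier that comes to 25.4 kcal/mol above the separated molecules, in enthalpy at ωB97M-V/def2-TZVP//B3LYP-D3(BJ)/def2-SVP in the gas phase. With free energy on the board, we arrive at a barrier that comes to 38.0 kcal/mol above the separated molecules, in free energy (harmonic, 1 atm) at ωB97M-V/def2-TZVP//B3LYP-D3(BJ)/def2-SVP in the gas phase. Then we change the treatment of the low modes, and the computed value is a barrier that comes to 39.3 kcal/mol above the separated molecules, in free energy (low modes after Grimme, 1 atm) at ωB97M-V/def2-TZVP//B3LYP-D3(BJ)/def2-SVP in the gas phase. Now we change the standard state, and the harmonic treatment yields a barrier that comes to 36.1 kcal/mol above the separated molecules, in free energy (harmonic, 1 M) at ωB97M-V/def2-TZVP//B3LYP-D3(BJ)/def2-SVP in the gas phase. The low-mode treatment at that standard state yields a barrier that comes to 37.4 kcal/mol above the separated molecules, in free energy (low modes after Grimme, 1 M) at ωB97M-V/def2-TZVP//B3LYP-D3(BJ)/def2-SVP in the gas phase.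

Let us turn from the kind of energy to the level of theory. Level after level on the same structures (the saddle point and the minima on both sides, from B3LYP-D3(BJ)/def2-SVP), the barrier in electronic energy above the separated molecules in the gas phase reads 19.9 kcal/mol at B3LYP-D3(BJ)/def2-SVP, 25.6 kcal/mol at B3LYP/6-31G(d), 18.0 kcal/mol at B3LYP-D3(BJ)/6-31G(d), 23.2 kcal/mol at B3LYP-D3(BJ)/def2-TZVP and 25.4 kcal/mol at ωB97M-V/def2-TZVP. We also want each shift against the level that supplied the geometries. With B3LYP-D3(BJ)/def2-SVP as the reference, B3LYP/6-31G(d)//B3LYP-D3(BJ)/def2-SVP gives a barrier, counted from the separated molecules, that is 5.7 kcal/mol higher, in electronic energy in the gas phase. Next, with B3LYP-D3(BJ)/def2-SVP as the reference, B3LYP-D3(BJ)/6-31G(d)//B3LYP-D3(BJ)/def2-SVP gives a barrier, counted from the separated molecules, that is 1.9 kcal/mol lower, in electronic energy in the gas phase. Then, with B3LYP-D3(BJ)/def2-SVP as the reference, B3LYP-D3(BJ)/def2-TZVP//B3LYP-D3(BJ)/def2-SVP gives a barrier, counted from the separated molecules, that is 3.3 kcal/mol higher, in electronic energy in the gas phase.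

Where does the step lead, once both new bonds stand? The path has a -11.2 kcal/mol reaction energy between the minima at the two ends of the path, in electronic energy at B3LYP-D3(BJ)/def2-SVP in the gas phase. The step closes with a -17.5 kcal/mol reaction energy between the minima at the two ends of the path, in electronic energy at ωB97M-V/def2-TZVP//B3LYP-D3(BJ)/def2-SVP in the gas phase.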